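The question is what happens in the step `C/[CH:2]=[C:9](/[C:5](N)=N/N)[NH2:7]>>C[CH:2](/[C:5](N)=N/N)[C-:9]=[NH2+:7]`: which bonds change, what stands at the reacting atoms, and how its barrier depends on the kind of calculation. The bond C5-C2 has to form and the bond C5-C9 has to break, while C9-N7 rises to a double bond and C9-C2 drops to a single bond. The steps of its class are taken from two public data sets and computed anew: those in which the same pattern of bonds between the same elements forms, breaks and changes in order.

The reactant is an open chain with no ring and no formal charge. C2 is one carbon of the carbon-carbon double bond, and it bears one hydrogen and a methyl group. C9 is the other carbon of that double bond, and it has two other neighbours: N7, the nitrogen of an amino group, and C5. C5 bears an amino group of its own and a double bond to an unlabelled nitrogen, which in turn carries a terminal amino group.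

The step is a shift of C5, with everything it carries, from C9 to the neighbouring C2. The groups on C5 come through unchanged, as do the methyl group on C2 and the two hydrogens on N7, and no hydrogen changes its atom. At the saddle point, C2, C5 and C9 form a three-membered ring of the reacting atoms, and C9-N7 lies outside that ring.

New in the product is the bond C5-C2, and C2 now bears four single bonds: to the methyl group, to its hydrogen, to C5 and to C9. C9 has two neighbours, C2 and N7, no hydrogen and a formal negative charge. N7, doubly bonded to C9, bears a formal positive charge.

Both barriers are electronic energies in the gas phase, counted from the minimum at the reactant end of the path, on geometries from B3LYP-D3(BJ)/def2-SVP. This step's barrier is 67.7 kcal/mol at B3LYP/def2-SVP and 67.6 kcal/mol at B3LYP-D3(BJ)/def2-SVP: it moves by -0.1 kcal/mol. The 116 steps of its class computed alike show -0.1 kcal/mol in the median for that change, eight of ten between -0.6 kcal/mol and +0.3 kcal/mol: this step lies inside that span. A small median move, -0.1 kcal/mol: what counts on a next step of this class computed alike is the allowance, 0.5 kcal/mol around the barrier at B3LYP/def2-SVP with the median added: it held in eight of ten or more of these steps. For this step the sum is 67.6 kcal/mol and the barrier at B3LYP-D3(BJ)/def2-SVP 67.6 kcal/mol: 0.0 kcal/mol apart, within the allowance; taken as it is, the barrier at B3LYP/def2-SVP misses that at B3LYP-D3(BJ)/def2-SVP by 0.1 kcal/mol; this step is one of the 116 steps counted.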